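`CN(C)C(=O)[CH:7]=[N+:4]=[N-:8].C[C:3]#[C:1]c1ccoc1>>CN(C)C(=O)[C@H:7]1[N:4]=[N:8][C:1](c2ccoc2)=[C:3]1C`

`c1ccc([CH:7]=[N+:4]=[N-:8])cc1.C[C:3]#[C:1]c1ccoc1>>C[C:3]1=[C:1](c2ccoc2)[N:8]=[N:4][C@H:7]1c1ccccc1`

The two reactions drawn here belong to one class: read from left to right, each is a 1,3-dipolar cycloaddition of a diazo compound to an alkyne.

The single change between the two structures is the group on C7: a dimethylcarbamoyl group in the dimethylcarbamoyl member, a phenyl ring in the phenyl member. In each member the diazo compound holds the chain C7, N4, N8, with C7 bearing one hydrogen and the varied group, N4 at the centre with a formal positive charge, and N8 at the end with a formal negative charge. The dimethylcarbamoyl group is joined to C7 through its carbonyl carbon, which also holds the oxygen and a nitrogen with two methyl groups; the phenyl ring is joined to C7 through a ring carbon. The alkyne is one molecule for both members: its triple bond is C3-C1, with a methyl group on C3 and, on C1, a furan ring attached through one of its carbons. Two bonds form in both reactions, C7-C3 and N8-C1, and no bond is drawn as breaking. C7-N4 drops to a single bond, C3-C1 drops to a double bond, and N4-N8 is drawn double on both sides of the arrow. The varied group stands directly on C7, an atom that gains a new bond. The products are rings of five atoms, in the order C7, N4, N8, C1, C3, and in each of them C7 holds four single bonds: to hydrogen, the varied group, N4 and C3.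

The two barriers have the same kind of zero: the separated molecules; electronic energy and the gas phase apply to every barrier here; the energies at both levels rest on the geometries optimised at B3LYP-D3(BJ)/def2-SVP; a gap is called only where it is larger than 1.0 kcal/mol. At B3LYP-D3(BJ)/def2-SVP the calculation gives 17.4 kcal/mol for the dimethylcarbamoyl member and 15.0 kcal/mol for the phenyl member: the phenyl member has the lower barrier, by 2.4 kcal/mol. For the dimethylcarbamoyl member the barrier at B3LYP-D3(BJ)/def2-TZVP is 20.9 kcal/mol, for the phenyl member it is 17.6 kcal/mol; between the two lies a gap of 3.3 kcal/mol, the phenyl member being the lower. The dimethylcarbamoyl member's barrier moves by +3.5 kcal/mol from B3LYP-D3(BJ)/def2-SVP to B3LYP-D3(BJ)/def2-TZVP, the phenyl member's by +2.6 kcal/mol; the gap between the two, counted as the phenyl member's barrier less the dimethylcarbamoyl member's, changes from -2.4 kcal/mol to -3.3 kcal/mol, by 0.9 kcal/mol. For the 560 pairs counted in this class, which 484 reactions make up, a single barrier moves by a median of 2.5 kcal/mol, the gap of a pair by a median of 0.4 kcal/mol, signs left aside; eight of ten gaps stay within 1.0 kcal/mol; 403 of the pairs have a gap that is called at B3LYP-D3(BJ)/def2-SVP: at B3LYP-D3(BJ)/def2-TZVP the order is kept in 353 of these, turned round in 1 and too close to call in 49; the class's count takes in this pair too. When a further pair of the class is taken up, the gap at B3LYP-D3(BJ)/def2-TZVP is estimated as the gap at B3LYP-D3(BJ)/def2-SVP, plus or minus 1.0 kcal/mol in eight cases of ten; a barrier by itself moves by 2.5 kcal/mol in the median, at least twice as far as a gap (0.4 kcal/mol); none of these numbers says how accurate either level is. The gap of this pair moves by 0.9 kcal/mol, which lies within the 1.0 kcal/mol that covers eight cases of ten; the phenyl member has the lower barrier at B3LYP-D3(BJ)/def2-SVP and at B3LYP-D3(BJ)/def2-TZVP alike: the order holds.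

How often such an estimate holds was counted on some computed cases of the class; for further cases it may hold less often.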